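A: `Nc1ncncc1-c1cc[n:2][c:5]2c1c[n:6][n:3]2-[c:1]1[n:7]ccc[c:8]1[C:4](F)(F)[F:9]`

B: Start at the amino group, at the far end of the drawing. It hangs on a six-membered ring with two ring nitrogens, and the carbon next to it carries a single bond to the next ring system.

A: Keep walking toward the other end.

B: That bond enters a six-membered ring that holds N2. This ring shares an edge with a five-membered ring, and C5 is one of the two shared carbons, bonded to both N2 and N3. In the five-membered ring, N3 and N6 stand side by side.

A: N3 carries a third ring as well.

B: Yes, a pyridine, attached at C1. The bond N3-C1 is the moving part.

A: What happens here is the passage of two joined aromatic rings through a common plane.

B: Next to the axis, C8 bears a trifluoromethyl group, N7 is bare, C5 belongs to a fused ring and N6 is bare.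

A: Both geometries and energies stem from OrbMol v2, a neural network potential.

B: The forecaster, shown only the drawing and the motion, first asked what crowded the two edges of the bond. The forecaster judged that the flat form pressed the trifluoromethyl group against N6, and took this as the gentler contact, as the outward splay of the five-membered ring left some room. Fluorine and nitrogen lone pairs still repelled each other there. On the other edge, N7 lay close to N2 across C5, and their lone pairs pushed apart. Conjugation across the bond offered only a small payback, and both edges looked unfavourable, so the forecaster placed the minimum at a strong twist, short of perpendicular, with the trifluoromethyl group settling against the ring face. The barrier was then built from the steric cost at N6 plus the lone-pair repulsion. Part of that sum was taken back for in-plane bending of the bond and rotation of the trifluoromethyl group.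

A: Now the calculation. What stands at the top of the path?

B: At the transition state C5 faces N7 and N6 faces C8. The torsion C5-N3-C1-C8 is 180° at the saddle.

A: And the twist along the way?

B: The twist about N3-C1 reads 0° in the transition structure, against about 60° at the start and about 55° at the end. On the twist at the start the forecaster offered 62°, which is about 2° too wide.

A: What are the contacts in that passage?

B: Where C5 passes N7, the nearest approach is N2···N7 at 2.81 Å. Where N6 passes C8, the nearest approach is N6···F9 at 2.69 Å. N3-C1 is 1.41 Å at all three points.

A: The potential was trained to match ωB97M-V with def2-TZVPD.

B: C8-C4 turns as well on the way, and the dihedral angle C1-C8-C4-F9 is 62° at the saddle.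

A: Energies are gas-phase electronic energy, counted from the first minimum.

B: The molecule makes a climb of 5.1 kcal/mol to the saddle point.

A: The barrier comes from a single starting conformer.

B: End minus start comes to 0.1 kcal/mol, and the two count as level.

A: The passage with C5 facing C8 was not computed.

B: That leaves the other verdict. The guess of 8.5 kcal/mol for the barrier ended up 3.4 kcal/mol too high.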